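Methyl member: `FC(F)(F)OC[C:8](COC(F)(F)F)=[O+:2][O-:5].C[OH:3]>>C[O:3][C:8](COC(F)(F)F)(COC(F)(F)F)[O:2][OH:5]`

Hydrogen member: `FC(F)(F)OC[C:8](COC(F)(F)F)=[O+:2][O-:5].[OH2:3]>>FC(F)(F)OC[C:8](COC(F)(F)F)([O:2][OH:5])[OH:3]`

One class holds both reactions shown: taken from left to right as drawn, either one is an addition of the O-H bond of a single water or alcohol molecule across a carbonyl oxide, computed in the gas phase.

The single change between the two structures is the group on O3: a methyl group in the methyl member, a hydrogen atom in the hydrogen member. Left-hand side of each reaction: the carbonyl oxide, identical in the two members, plus a second molecule. In the carbonyl oxide, C8 carries two trifluoromethoxymethyl arms and is double-bonded to O2; O2 bears the formal plus charge and is joined to O5, which bears the formal minus charge. The second molecule is methanol in the methyl member and water in the hydrogen member, and in each one H3 sits on O3. Right-hand side: one neutral molecule per member, with C8 carrying O3 and an O2-O5 unit that ends in H3, a hydroperoxide. The bond changes are shared by both members: C8-O3 forms, O5-H3 forms, O3-H3 breaks, and C8-O2 drops to a single bond. The formal charges on O2 and O5 are gone. Now the varied group. On the left-hand side it is bonded directly to O3, an atom whose bonds change, alongside H3. On the right-hand side it is again on O3, now one atom away from C8: C8 bears a methoxy group in the methyl member and a hydroxy group in the hydrogen member.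

A reaction energy is, for both members, the difference between the separate, relaxed molecules of the two sides, left-hand side subtracted from right-hand side; structures are not part of the comparison: reactants and products are those optimised at B3LYP-D3(BJ)/def2-SVP for both levels; two reaction energies within 1.0 kcal/mol of each other are too close to call; otherwise the more negative one is named as the lower; the four reaction energies are electronic energies, computed for the gas phase.

For the reaction energy at B3LYP-D3(BJ)/def2-SVP the calculation returns -50.5 kcal/mol for the methyl member and -50.3 kcal/mol for the hydrogen member; neither is named as the lower, since 0.2 kcal/mol is too close to call.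

At ωB97M-V/def2-TZVP the methyl member shows a reaction energy of -51.8 kcal/mol, the hydrogen member one of -48.8 kcal/mol, so that the methyl member lies 3.0 kcal/mol lower.

Subtracting the methyl member's reaction energy from the hydrogen member's gives the energy of a formal exchange: the hydrogen member's reaction forwards, the methyl member's backwards.

The step from B3LYP-D3(BJ)/def2-SVP to ωB97M-V/def2-TZVP changes the reaction energy of the methyl member by -1.3 kcal/mol and that of the hydrogen member by +1.5 kcal/mol; the difference between the two changes by 2.8 kcal/mol, from +0.2 kcal/mol to +3.0 kcal/mol.

In this class, where 132 pairs of 95 reactions are counted, this change of level shifts a reaction energy by 1.4 kcal/mol and the difference within a pair by 1.2 kcal/mol, median sizes; in eight pairs out of ten the difference changes by at most 1.9 kcal/mol; a lower member is named at B3LYP-D3(BJ)/def2-SVP in 87 pairs; at ωB97M-V/def2-TZVP that member stays lower in 73, gives way in 1, and the call is too close in 13; this pair was itself counted.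

If the pair is a new one of this class, estimate the difference at ωB97M-V/def2-TZVP by the one at B3LYP-D3(BJ)/def2-SVP; eight times out of ten the two lie within 1.9 kcal/mol; of the 87 ranked pairs the ranking survives in 73; single reaction energies are shifted more, but less than twice as much: 1.4 kcal/mol against 1.2 kcal/mol in the median; the accuracy of either level is not what these counts test.

The rule, applied to this pair, misses by 2.8 kcal/mol, outside the 1.9 kcal/mol allowed; the call is too close at B3LYP-D3(BJ)/def2-SVP; at ωB97M-V/def2-TZVP the lower reaction energy belongs to the methyl member.

How often such an estimate holds was counted on some computed cases of the class; for further cases it may hold less often.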